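The bonds to be made and broken are read from the labelled atoms of the step as drawn, `FC(F)[c:2]1[n:6][n:3][n:1](-c2ccccc2)[n:4]1>>FC(F)[C:2]#[N+:4][N-:1]c1ccccc1.[N:6]#[N:3]`. The step drawn here, read from left to right, is a loss of dinitrogen from a 2,5-disubstituted tetrazole to a nitrile imine. Two bonds break, C2-N6 and N1-N3. No pair of atoms that is unbonded in the reactant is bonded in the products, and the other two bonds that change, C2-N4 and N3-N6, already exist on the left. One molecule on the left gives two on the right.

The reactant, `FC(F)[c:2]1[n:6][n:3][n:1](-c2ccccc2)[n:4]1`, is a five-membered ring of one carbon atom and four nitrogen atoms, with no formal charge anywhere. Going round the ring, the atoms run C2, N6, N3, N1, N4 and back to C2. C2 is the ring's one carbon. Outside the ring it carries the difluoromethyl group, a carbon bearing two fluorine atoms and one hydrogen atom. N1 stands between N3 and N4 and carries the phenyl group. N3, N4 and N6 carry no substituent.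

C2-N6 and N1-N3 are the two ring bonds that tie the neighbouring atoms N3 and N6 to the rest of the ring. Cut at those two places, the ring opens into two pieces. N3 and N6 make up dinitrogen, `N#N`, drawn with a triple bond between them. C2, N4 and N1 make up the open chain of `FC(F)[C:2]#[N+:4][N-:1]c1ccccc1`, where C2-N4 is drawn as a triple bond, N4 bears a formal positive charge and N1 a formal negative charge. No bond of the phenyl group or the difluoromethyl group stands among those that change.

Counted from the reactant at its lowest located minimum; in this class one molecule passes through the saddle point; all at B3LYP-D3(BJ)/def2-SVP in the gas phase, the geometries and harmonic frequencies too. Added here is the change in zero-point energy, the energy that a molecule's vibrations keep even at absolute zero. A correction of -3.7 kcal/mol leads from 40.3 kcal/mol in electronic energy to 36.6 kcal/mol with zero-point energy. In the 197 reactions counted for this class the median correction is -3.7 kcal/mol, four in five from -3.9 kcal/mol to -3.6 kcal/mol. Among these reactions a correction of -3.7 kcal/mol brought the electronic barrier to the one with zero-point energy, within a margin of 0.2 kcal/mol, in at least four cases in five. Here: 36.6 kcal/mol with the median correction, 36.6 kcal/mol by the calculation: 0.0 kcal/mol apart, inside the margin.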